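`C[Si](C)(C)[C:9](=[O:10])[CH:3]=[C:7]=[O:4].FC(F)(F)[CH:1]=[O:2]>>C[Si](C)(C)[C:9]1=[CH:3][C:7](=[O:4])[O:2][C@H:1](C(F)(F)F)[O:10]1`

`Clc1ccccc1[C:9]([CH:3]=[C:7]=[O:4])=[O:10].FC(F)(F)[CH:1]=[O:2]>>FC(F)(F)[C@H:1]1[O:10][C:9](c2ccccc2Cl)=[CH:3][C:7](=[O:4])[O:2]1`

The two reactions shown share their class: either one, taken from left to right as drawn, is a [4+2] cycloaddition of an alpha-oxoketene with a carbonyl compound to a 1,3-dioxin-4-one.

The single change between the two structures is the group on C9: a silicon atom carrying three methyl groups in the trimethylsilyl member, a chlorine-bearing benzene ring in the 2-chlorophenyl member. The left-hand side of each reaction holds two molecules. In the alpha-oxoketene, C3 links the carbonyl carbon C9, double-bonded to O10, to the ketene carbon C7, which is double-bonded to both C3 and O4. The partner is trifluoroacetaldehyde, with its carbonyl group formed by C1 and O2 and a trifluoromethyl group on C1. The right-hand side of each reaction holds one molecule, which contains a six-membered ring. The ring atoms in sequence are C9, C3, C7, O2, C1 and O10. The bond changes are the same in both members. Two new bonds form, O10-C1 and C7-O2, and they close the ring. O10-C9, C3-C7 and C1-O2 each drop to a single bond, and C9-C3 rises to a double bond. The changed group sits on C9, an atom whose bonds change, on both sides of each reaction. On the left-hand side, C9 is the carbonyl carbon; on the right-hand side, it is a ring atom bearing the group outside the ring. In the trimethylsilyl member, silicon is the atom bonded to C9. In the 2-chlorophenyl member, a ring carbon is bonded to C9, and the chlorine atom stands on the ring carbon adjacent to it.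

What is compared throughout is the electronic reaction energy in the gas phase; either member's reaction energy is a difference between the separate, relaxed molecules of the two sides: right-hand side less left-hand side; structures are not part of the comparison: reactants and products are those optimised at B3LYP-D3(BJ)/def2-SVP for both levels; which member has the lower, that is the more negative, reaction energy is said only for differences above 1.0 kcal/mol.

Taken at B3LYP-D3(BJ)/def2-SVP, the reaction energy is -40.1 kcal/mol in the trimethylsilyl member's case and -36.4 kcal/mol in the 2-chlorophenyl member's; the trimethylsilyl member's reaction energy is the lower of the two, by 3.7 kcal/mol.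

The reaction energies at ωB97M-V/def2-TZVP are -38.0 kcal/mol (the trimethylsilyl member) and -33.0 kcal/mol (the 2-chlorophenyl member): the trimethylsilyl member is lower in reaction energy by 5.0 kcal/mol.

Run the 2-chlorophenyl member's reaction forwards and the trimethylsilyl member's backwards, on paper: the energy of that exchange is the 2-chlorophenyl member's reaction energy less the trimethylsilyl member's.

As the level changes, the trimethylsilyl member's reaction energy shifts by +2.1 kcal/mol, the 2-chlorophenyl member's by +3.4 kcal/mol; the difference was +3.7 kcal/mol and becomes +5.0 kcal/mol: a change of 1.3 kcal/mol.

Within the class (824 counted pairs from 468 reactions), a reaction energy shifts by 1.3 kcal/mol in the median, a difference by 0.6 kcal/mol (sizes only); eight in ten differences change by 1.4 kcal/mol at most; ranking is possible at B3LYP-D3(BJ)/def2-SVP for 551 pairs: at ωB97M-V/def2-TZVP the ranking comes out the same in 472, opposite in 1, too close to call in 78; this pair is part of that count.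

On a further pair from this class, estimate the difference at ωB97M-V/def2-TZVP by the one at B3LYP-D3(BJ)/def2-SVP; eight times out of ten the two lie within 1.4 kcal/mol; the lower member stays the lower in 472 of 551 pairs that can be ranked; one reaction energy alone shifts by 1.3 kcal/mol in the median, at least double the 0.6 kcal/mol of a difference; agreement between the two settings is counted; the accuracy of either level is a separate matter.

For this pair the rule is off by 1.3 kcal/mol, a miss within the 1.4 kcal/mol that covers eight pairs in ten; the ranking is the same both times: the trimethylsilyl member lies lower at B3LYP-D3(BJ)/def2-SVP and at ωB97M-V/def2-TZVP.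

How often such an estimate holds was counted on some computed cases of the class; for further cases it may hold less often.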